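`C/N=[C:2](\O)[C:8](C)(C)[CH2:1]N`

Student: What happens to this molecule as a hydrogen moves from C1 over to C2 and the chain comes apart?

Tutor: Let us begin with what the drawing tells you. C2 carries a hydroxyl group and a double bond to a nitrogen, and that nitrogen bears a methyl group. Next to C2 sits C8, which carries two methyl groups. On the other side of C8 sits C1, which carries an amino group and the hydrogen H1. Here is the reaction as drawn: `C/N=[C:2](\O)[C:8](C)(C)[CH2:1]N>>C[C:8](C)=[CH:1]N.C/N=[CH:2]/O`.

Read across the arrow and you can name the changes. C2-H1 is a new bond. H1-C1 is lost. C2-C8 breaks. C8-C1 rises to a double bond. So two fragments stand on the right: one holds C1 with its amino group and C8 with its two methyl groups, the other holds C2 with its hydroxyl group, its nitrogen and now the former H1. The atoms C2, C8, C1 and H1 form a ring of four atoms at the transition state.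

Two things stay open here: where the transition state lies, and how the bonds change relative to each other. For everything that comes next, the level is B3LYP-D3(BJ)/def2-SVP in the gas phase and the energies are given in electronic energy, unless something else is named; a barrier is counted from the minimum at the reactant end of the path. Charges are IAO charges and bond orders are Wiberg bond orders in the IAO basis.

Where on the path does the transition state lie? The transition state lies at 19% of the stretch of the path in which the bonds change. Look now at the three bonds C2-H1, H1-C1 and C2-C8. At 19% of the stretch of the path in which the bonds change the electronic energy at B3LYP-D3(BJ)/def2-SVP in the gas phase is 73.8 kcal/mol above the minimum at the reactant end of the path, with C2-H1 at 1.24 Å (bond order 0.65), H1-C1 at 1.85 Å (0.20), C2-C8 at 1.55 Å (0.90). The climb of this step comes out as a barrier in electronic energy above the minimum at the reactant end of the path at B3LYP-D3(BJ)/def2-SVP in the gas phase that comes to 73.8 kcal/mol. Beside it stands a barrier in electronic energy above the minimum at the reactant end of the path at ωB97M-V/def2-TZVP//B3LYP-D3(BJ)/def2-SVP in the gas phase that comes to 80.6 kcal/mol.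

How much of the change in bond order has been made at the transition state? The three forming and breaking bonds have made 52% of their change in bond order at the transition state, on average: by that measure (under 40% early, over 60% late) it is central; where it lies on the way, in per cent of the stretch, is another measure. Which of C2-C8 and H1-C1 has come further at the transition state? At the transition state, C2-C8 is less advanced than H1-C1.

Do H1-C1 and C2-H1 change together, or one after the other? Along the path H1-C1 and C2-H1 change together. And how does C2-C8 stand beside H1-C1 along the path? Along the path H1-C1 changes before C2-C8. Where does C2-C8 reach the midpoint of its change? C2-C8 reaches half of its change at 74% of the stretch of the path in which the bonds change. Along the path the bonds change in one stage.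

Keep C2-C8 in view, with C2-H1 and H1-C1 beside it. At 50% of the stretch of the path in which the bonds change the electronic energy at B3LYP-D3(BJ)/def2-SVP in the gas phase is 67.8 kcal/mol above the minimum at the reactant end of the path, with C2-H1 at 1.13 Å (bond order 0.88), H1-C1 at 2.37 Å (0.01), C2-C8 at 1.67 Å (0.75). At 50% of that stretch the path is not yet at its end: the energy there lies 54.9 kcal/mol above the minimum at the product end of the path. The calculation gives a reaction energy in electronic energy between the minima at the two ends of the path at B3LYP-D3(BJ)/def2-SVP in the gas phase that comes to 12.9 kcal/mol.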